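`C[C:6](C)=[S+:1][O-:5].N#C[C:9]#[C:3]C#N>>C[C:6]1(C)[S:1][O:5][C:3](C#N)=[C:9]1C#N`

`[CH2:6]=[S+:1][O-:5].N#C[C:9]#[C:3]C#N>>N#C[C:9]1=[C:3](C#N)[O:5][S:1][CH2:6]1`

As drawn, from left to right, either reaction is a 1,3-dipolar cycloaddition of a sulfine (a thiocarbonyl oxide) to an alkyne.

The methyl member and the hydrogen member share one alkyne and one set of reacting atoms. In the alkyne, the triple bond C9-C3 joins two carbon atoms, and each of them carries a cyano group. In each sulfine, C6 is double-bonded to S1, and S1 is bonded to O5; S1 bears a formal positive charge and O5 a formal negative charge. The two ends of this three-atom unit, C6 and O5, are the atoms that take up new bonds. Two bonds form in both reactions: C6-C9 joins the sulfine carbon to one alkyne carbon, and O5-C3 joins the sulfine oxygen to the other. No bond breaks. C6-S1 drops to a single bond, and C9-C3 drops to a double bond. The one change between the members lies on C6: the methyl member carries two methyl groups there, the hydrogen member two hydrogen atoms. The varied group therefore sits directly on an atom that gains a bond. Each product is a neutral five-membered ring of C6, S1, O5, C3 and C9, with the cyano groups still on C3 and C9 and the groups on C6 retained.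

A barrier means, for both members, the height above the separated molecules; the energies at both levels rest on the geometries optimised at B3LYP-D3(BJ)/def2-SVP; the kind of energy and the medium stay the same throughout: electronic energy, in the gas phase; a gap is called only where it is larger than 1.0 kcal/mol.

For the methyl member the barrier at B3LYP-D3(BJ)/def2-SVP is 7.1 kcal/mol, for the hydrogen member it is 10.3 kcal/mol; the gap is 3.2 kcal/mol, and the lower barrier is the methyl member's.

At ωB97M-V/def2-TZVP the barrier is 16.3 kcal/mol for the methyl member and 18.9 kcal/mol for the hydrogen member, a gap of 2.6 kcal/mol with the methyl member as the lower.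

The change from B3LYP-D3(BJ)/def2-SVP to ωB97M-V/def2-TZVP moves the methyl member's barrier by +9.2 kcal/mol and the hydrogen member's by +8.6 kcal/mol; taken as the hydrogen member's barrier less the methyl member's, the gap is +3.2 kcal/mol at B3LYP-D3(BJ)/def2-SVP and +2.6 kcal/mol at ωB97M-V/def2-TZVP, a move of 0.6 kcal/mol.

Over 562 counted pairs, made of 457 reactions of this class, a gap moves by 0.5 kcal/mol in the median where a barrier moves by 10.3 kcal/mol (sizes alone), and by 1.1 kcal/mol or less in eight pairs of ten; the order that is called at B3LYP-D3(BJ)/def2-SVP, in 276 pairs, stands at ωB97M-V/def2-TZVP in 214, is turned round in none and is too close to call in 62; this pair is one of those counted.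

With a further pair of the class in view, carry the gap over from B3LYP-D3(BJ)/def2-SVP to ωB97M-V/def2-TZVP unchanged and allow 1.1 kcal/mol, which covers eight cases of ten; a single barrier is another matter: its median move, 10.3 kcal/mol, is at least twice the gap's, 0.5 kcal/mol; none of these numbers says how accurate either level is.

Here the gap moves by 0.6 kcal/mol and so lies within the 1.1 kcal/mol that eight of ten keep; the order of the two holds, with the methyl member the lower at B3LYP-D3(BJ)/def2-SVP as at ωB97M-V/def2-TZVP.

How often such an estimate holds was counted on some computed cases of the class; for further cases it may hold less often.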